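`COC(=O)[C:4]#[N+:8][N-:2]C.C[C@H](C(F)(F)F)[CH:1]=[O:9]`

Trust only what the drawing shows, to begin with. In one molecule, C4 carries the methyl ester group, joined through the carbonyl carbon of that ester, and is drawn with a triple bond to N8. N8 holds a formal positive charge and is joined to N2, which holds a formal negative charge and carries a methyl group. In the other molecule, C1 is an aldehyde carbon: it has one hydrogen, a double bond to O9, and a neighbouring carbon that bears a methyl group and a trifluoromethyl group. That trifluoromethyl group therefore stands one carbon away from C1, while the methyl group on N2 stands directly on a reacting atom.

The reaction as drawn is `COC(=O)[C:4]#[N+:8][N-:2]C.C[C@H](C(F)(F)F)[CH:1]=[O:9]>>COC(=O)[C:4]1=[N:8][N:2](C)[C@@H:1]([C@H](C)C(F)(F)F)[O:9]1`.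

As drawn, from left to right, this step is a 1,3-dipolar cycloaddition of a nitrile imine to a carbonyl group.

Now count what the drawing demands. Two bonds form, C4-O9 and N2-C1, so O9 ends up on C4 and C1 ends up on N2. O9-C1 drops to a single bond. C4-N8 is drawn triple on the left and double on the right, and both formal charges are gone on the right. The product as drawn holds a five-membered ring of C4, N8, N2, C1 and O9. So the drawing gives the bonds at the two ends and leaves the path between them open, and the calculation has to be questioned.

Two conventions apply from here on: unless something else is named, barriers are counted from the complex of the two partners and given in electronic energy, in the gas phase, at B3LYP-D3(BJ)/def2-SVP; the bond orders are of Wiberg's kind, in the IAO basis.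

What separates C4 from O9, and N2 from C1, at a point on the climb? The point at 27% of the stretch of the path in which the bonds change has an electronic energy at B3LYP-D3(BJ)/def2-SVP in the gas phase of 6.1 kcal/mol above the complex of the two partners, with 2.32 Å for C4-O9 (bond order 0.11), 2.29 Å for N2-C1 (0.18).

Where does the transition state lie? The transition state is reached at 44% of the stretch of the path in which the bonds change.

Early or late, and by what measure? Early or late is judged here by the bond orders: on average the two forming bonds have come 26% of their way at the transition state (early under 40%, late over 60%), which makes it early; the place on the way, in per cent of the stretch, is a second measure.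

How high is that transition state? The calculation puts the climb at a barrier of 7.4 kcal/mol at B3LYP-D3(BJ)/def2-SVP in the gas phase, in electronic energy, above the complex of the two partners. Beside it stands a barrier of 9.5 kcal/mol at ωB97M-V/def2-TZVP//B3LYP-D3(BJ)/def2-SVP in the gas phase, in electronic energy, above the complex of the two partners.

Do N2-C1 and C4-O9 change together, or does one wait for the other? Along the path N2-C1 and C4-O9 change together.

C4 and O9 are the atoms to check once more, with N2 and C1. What do C4-O9 and N2-C1 show at a point beyond the transition state? The point at 75% of the stretch of the path in which the bonds change has an electronic energy at B3LYP-D3(BJ)/def2-SVP in the gas phase of 7.2 kcal/mol below the complex of the two partners, with 1.71 Å for C4-O9 (bond order 0.70), 1.82 Å for N2-C1 (0.69).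

From the point at 75% of that stretch the energy has 38.0 kcal/mol yet to fall to the minimum at the product end of the path. The step as a whole has a -45.2 kcal/mol reaction energy at B3LYP-D3(BJ)/def2-SVP in the gas phase, in electronic energy, between the minima at the two ends of the path.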